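`OC/[C:7](=[CH:3]\CCCC[CH:8]=[CH2:4])[CH:1]=[CH2:5]`

Start with what you can read off the drawing, class. C7 carries the hydroxymethyl group, and it is bonded to both C3 and C1. C3 is doubly bonded to C7 and also carries a chain of four methylene groups. That chain ends at C8, which is doubly bonded to the methylene end C4. C1 is doubly bonded to another methylene end, C5. So you have two double bonds in a row, C5 to C1 and C7 to C3, and a third at the other end of the chain.

Here is the step as drawn: `OC/[C:7](=[CH:3]\CCCC[CH:8]=[CH2:4])[CH:1]=[CH2:5]>>OC[C:7]1=[CH:1][CH2:5][CH2:4][C@@H:8]2CCCC[C@H:3]21`. As drawn, from left to right, this step is an intramolecular Diels-Alder reaction.

What must change? Two bonds form, C3-C8 and C5-C4. C7-C1 rises to a double bond, and C3-C7, C1-C5 and C8-C4 each drops to a single bond.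

Suppose you had only these structures, as the forecaster did. The forecaster judged the hydroxymethyl group on C7 to be only weakly donating. It reasoned that the terminal alkene carried no withdrawing group, so it expected the barrier of a plain hydrocarbon cycloaddition. It thought the tether would lower that barrier somewhat. It reasoned that the tether should hold C3 and C8 close, so it expected C3-C8 to change before C5-C4. It expected a central transition state, and it expected the path to run in one stage.

Time to turn to the calculation. The setting, unless another is named: electronic energy, B3LYP-D3(BJ)/def2-SVP, the gas phase, with a barrier measured from the minimum at the reactant end of the path. One more convention for you: by bond order is meant the Wiberg bond order in the IAO basis, by charge the IAO charge.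

Where does the transition state lie? 46% of the stretch of the path in which the bonds change lies before the transition state. Put your eye on C3-C8 and C5-C4 at that point: 46% into the stretch of the path in which the bonds change, the electronic energy at B3LYP-D3(BJ)/def2-SVP in the gas phase stands at 16.1 kcal/mol above the minimum at the reactant end of the path; C3-C8 is 2.30 Å long (bond order 0.31), C5-C4 is 2.27 Å long (0.35).

Do the two new bonds change together or one after the other? C3-C8 reaches half of its change at 57% of the stretch of the path in which the bonds change, and C5-C4 reaches half of its change at 54% of that stretch. The blind forecast that C3-C8 would change before C5-C4 along the path stays open: the calculation does not settle it.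

Now the place of that saddle point on the scale of bond change: the blind forecast that the transition state would be central does not hold: judged by how far the bond changes have come at the transition state, 34% on average (under 40% early, over 60% late), the transition state is early; the per cent of the stretch says where it lies on the way, which is another measure. The blind forecast that the path would run in one stage holds: along the path the bonds change in one stage.

You will want the height of the summit next. How high is it? The calculation gives a barrier that comes to 22.0 kcal/mol in electronic energy above the minimum at the reactant end of the path at ωB97M-V/def2-TZVP//B3LYP-D3(BJ)/def2-SVP in the gas phase. Beside it stands a barrier that comes to 16.1 kcal/mol in electronic energy above the minimum at the reactant end of the path at B3LYP-D3(BJ)/def2-SVP in the gas phase. The blind forecast of 24.0 kcal/mol for the barrier in electronic energy above the minimum at the reactant end of the path at B3LYP-D3(BJ)/def2-SVP in the gas phase proved 7.9 kcal/mol too high.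

Stay with C3-C8 and C5-C4 on the other side of the summit: 97% into the stretch of the path in which the bonds change, the electronic energy at B3LYP-D3(BJ)/def2-SVP in the gas phase stands at 27.4 kcal/mol below the minimum at the reactant end of the path; C3-C8 is 1.76 Å long (bond order 0.90), C5-C4 is 1.68 Å long (0.95). The path goes on beyond the point at 97% of that stretch: the energy there is still 14.0 kcal/mol above the minimum at the product end of the path. The calculation finds a reaction energy that comes to -41.4 kcal/mol in electronic energy between the minima at the two ends of the path at B3LYP-D3(BJ)/def2-SVP in the gas phase.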